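How do I read two reactions side by side, from the structures on the page to what the calculation gives for each?

Start with what goes in: `[C-:1]#[O+:8]` and `CC(=O)[C:3](=O)[NH:5]C` are the starting structures of the first reaction, and `[H]/N=[CH:12]/[N:10](C)/[C:4](O)=[C:7](/C)O` is the starting structure of the second reaction. Take them one at a time.

One partner in the first reaction is carbon monoxide. It has just two atoms, C1 and O8, joined by a triple bond, and it carries a formal negative charge on C1 and a formal positive charge on O8. The other partner is a short open chain. At one end stands an acetyl group, a methyl group on a ketone carbonyl. That ketone carbon is bonded straight to C3, which carries its own double-bonded oxygen, and C3 is bonded to N5, which bears one hydrogen and one methyl group. So C3 is an amide carbon, and the molecule holds two carbonyl groups on neighbouring carbons.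

The product of the pair is `CC(=O)[C:3](=O)[C:1](=[O:8])[NH:5]C`. Compare the two sides atom by atom. In the product, C3 is bonded to C1, C1 is bonded to N5, and O8 stays on C1. The bond C3-C1 forms, the bond N5-C1 forms, and the bond N5-C3 breaks. So two bonds form and one breaks, and all three lie among C1, C3 and N5. C1-O8 is drawn as a triple bond on the left and as a double bond on the right. In plain words, the carbon of carbon monoxide has slipped into the amide link, between C3 and N5: call it the insertion. What is there at the end that was not there at the start is a chain of three carbonyl carbons in a row: the ketone carbon of the acetyl group, C3, now a ketone carbon too, and C1, now the amide carbon. N5 keeps its hydrogen and its methyl group, and the acetyl group is untouched. At the transition state, three of the four labelled atoms form a ring, and a bond that changes lies outside it.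

The second reaction begins from one open-chain molecule. Its centre is a carbon-carbon double bond between C4 and C7. C7 bears a methyl group and a hydroxyl group. C4 bears a hydroxyl group and N10. N10 has three carbon neighbours: C4, a methyl group and C12. C12 carries one hydrogen and is double-bonded to a terminal nitrogen that bears a hydrogen.

The product of the rearrangement is `[H]/N=[CH:12]/[C:7](C)(O)/[C:4](O)=[N:10]\C`. Reading across, C12 has left N10 and is now bonded to C7, with its double bond to the terminal nitrogen untouched. The bond C7-C12 forms and the bond N10-C12 breaks: one bond forms and one breaks. N10-C4 rises to a double bond and C4-C7 drops to a single bond, and both of these stand in the drawings. In plain words, one carbon has passed from nitrogen to carbon within the same molecule, and the double bond has moved over by one position: call it the shift. What is new at the end is C7 with four different groups on it, a methyl group, a hydroxyl group, C4 and C12, and a carbon-nitrogen double bond between C4 and N10. C4 still bears its hydroxyl group and N10 keeps its methyl group. At the transition state, the reacting atoms form a ring of four atoms.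

Now lay the two accounts next to each other. Each reaction ends as one molecule. Each makes one new carbon-carbon bond and breaks one carbon-nitrogen bond. No starting molecule and no product has a ring as drawn. They part in what else happens: the insertion also makes a new carbon-nitrogen bond, and the shift makes none. The insertion's structures carry carbonyl groups, while the shift's structures carry none, with hydroxyl groups on both sides of the arrow. Formal charges appear in the carbon monoxide alone.

Count the starting molecules in each drawing: the first reaction starts from two molecules, the second reaction from one; in neither is a hydrogen among the atoms whose bonds form or break.

All barriers here stand at ωB97M-V/def2-TZVP on geometries from B3LYP-D3(BJ)/def2-SVP in the gas phase; the first reaction's barriers are counted from the separated molecules, the second's from the minimum at the reactant end of the path. Zero-point and thermal terms come from a frequency calculation at B3LYP-D3(BJ)/def2-SVP, at 298.15 K.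

The first reaction's barrier in kcal/mol: electronic energy 64.6; with zero-point energy 64.7; enthalpy 63.9; free energy (harmonic, 1 atm) 74.9; free energy (low modes after Grimme, 1 M) 73.2.

The second reaction's barrier in kcal/mol: electronic energy 79.3; with zero-point energy 75.8; enthalpy 75.6; free energy (harmonic, 1 atm) 76.1; free energy (low modes after Grimme, 1 M) 76.2.

At 298.15 K a move of the standard state from 1 atm to 1 M takes 1.9 kcal/mol (RT ln 24.46) off a free-energy barrier where two molecules become one saddle point, as in the first reaction; where one species goes in, as in the second reaction, it changes nothing. Apart from the standard state, the last step moves the first reaction's barrier by about +0.2 and the second's by about 0.0 kcal/mol: the low modes' treatment after Grimme.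

Hold the rearranging molecule beside the pair of carbon monoxide and amide: adding zero-point energy moves the second reaction's barrier by -3.5 and the first reaction's by +0.1 kcal/mol: the second reaction's step is the lower by 3.6 kcal/mol.

Across the insertion and the shift, in electronic energy the second reaction's barrier is the higher by 14.7 kcal/mol, in free energy (low modes after Grimme, 1 M) by 3.0 kcal/mol: the gap has shrunk by 11.7 kcal/mol.

The insertion ends in a chain of three carbonyl groups, and the shift ends in a carbon bearing four different groups. Zero-point energy gives +3.6, the step to enthalpy -0.6, the step to free energy +10.5 and the last step -1.8 kcal/mol to the first reaction's barrier less the second's: in sum +11.7 kcal/mol, from -14.7 kcal/mol in electronic energy to -3.0 kcal/mol in free energy (low modes after Grimme, 1 M); a plus raises the first reaction's barrier against the second's. Of the four steps the step to free energy moves the gap most; what the step to free energy gives, the last step takes back in part.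

Turning back to carbon monoxide and the amide on one side and the lone rearranging molecule on the other, going from enthalpy to free energy (harmonic, 1 atm) moves the first reaction's barrier by +11.0 and the second reaction's by +0.5 kcal/mol: the first reaction's step is the higher by 10.5 kcal/mol.

Carbon monoxide and the amide are two molecules that stand as one structure at the saddle point. The first reaction's step from enthalpy to free energy (harmonic, 1 atm), +11.0 kcal/mol, by its parts: +10.5 from translation, +3.0 from rotation, -2.5 kcal/mol from vibrations.

The rearranging molecule is one structure at the start and still one structure at its saddle point. Of the second reaction's step of +0.5 kcal/mol from enthalpy to free energy (harmonic, 1 atm), translation gives 0.0, rotation +0.1, the vibrations +0.4 kcal/mol.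

Setting the pair beside the single molecule, translation and rotation, the motion of whole molecules, move the first reaction's barrier by +13.5 and the second reaction's by +0.1 kcal/mol: in the first reaction the vibrations give back a part of what the lost motion costs.

For our pair, carbon monoxide with the amide against the rearranging molecule, the step from enthalpy to free energy is the higher for the reaction from two molecules, as in 100 of 100 pairs of this kind. At the saddle point the two partners are one structure: what were free motions of two whole molecules are vibrations of one; that costs entropy, and so free energy at 298.15 K.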